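`C[C:3](=[O:1])[C:8](c1cccnc1)=[C:4]=[O:6].CO[C:2]#[CH:9]>>CO[c:2]1[o:1][c:3](C)[c:8](-c2cccnc2)[c:4](=[O:6])[cH:9]1`

`C[C:3](=[O:1])[C:8](C(F)F)=[C:4]=[O:6].CO[C:2]#[CH:9]>>CO[c:2]1[o:1][c:3](C)[c:8](C(F)F)[c:4](=[O:6])[cH:9]1`

Read from left to right, both reactions drawn here are of one class: each is a [4+2] cycloaddition of an alpha-oxoketene with an alkyne to a 4H-pyran-4-one.

The 3-pyridyl member and the difluoromethyl member differ in one group, the substituent on C8: in the 3-pyridyl member a pyridine ring, joined through a ring carbon one atom removed from the ring nitrogen; in the difluoromethyl member a carbon bearing two fluorines and one hydrogen. Apart from that group, the two reactions are drawn alike. The alpha-oxoketene carries an acetyl unit, with C3 bonded to O1 and to a methyl group, and a ketene unit, in which C8 is doubly bonded to C4 and C4 doubly bonded to O6. Its partner is methoxyacetylene, whose triple bond C2-C9 joins C2, bearing the methoxy group, to the terminal carbon C9. Two bonds form, O1-C2 and C4-C9, and none breaks as drawn. C2-C9 drops to a double bond, C8-C4 drops to a single bond, O1-C3 drops to a single bond, and C3-C8 rises to a double bond. The changed group thus sits on an atom that gains no new bond, next to C4, one end of C4-C9. Each product holds a six-membered ring with one ring oxygen. That ring runs through O1, C2, C9, C4, C8 and C3, with the methoxy group on C2, O6 as the carbonyl oxygen on C4 and the methyl group on C3. The 3-pyridyl member gives `COc1cc(=O)c(-c2cccnc2)c(C)o1`, the difluoromethyl member `COc1cc(=O)c(C(F)F)c(C)o1`.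

Both levels use one set of geometries, optimised at B3LYP-D3(BJ)/def2-SVP; for either member a barrier is the height above the separated molecules; all barriers here are electronic energies in the gas phase; at 1.0 kcal/mol or less a gap counts as too close to call.

The barriers at B3LYP-D3(BJ)/def2-SVP are 5.6 kcal/mol for the 3-pyridyl member and 2.8 kcal/mol for the difluoromethyl member; between the two lies a gap of 2.8 kcal/mol, the difluoromethyl member being the lower.

At ωB97M-V/def2-TZVP one finds a barrier of 11.0 kcal/mol for the 3-pyridyl member and of 8.5 kcal/mol for the difluoromethyl member: the difluoromethyl member has the lower barrier, by 2.5 kcal/mol.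

With the change of level the 3-pyridyl member's barrier moves by +5.4 kcal/mol and the difluoromethyl member's by +5.7 kcal/mol; the gap, the difluoromethyl member's barrier less the 3-pyridyl member's, goes from -2.8 kcal/mol to -2.5 kcal/mol: a move of 0.3 kcal/mol.

Taking the counted pairs of the class together, 301 pairs of 218 reactions, a barrier's move has a median size of 7.6 kcal/mol, a gap's move one of 0.5 kcal/mol, and eight of ten gaps move by no more than 0.9 kcal/mol; 196 of the pairs have a gap that is called at B3LYP-D3(BJ)/def2-SVP: at ωB97M-V/def2-TZVP the order is kept in 168 of these, turned round in none and too close to call in 28; this pair is among those counted.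

Where a further pair of the class comes in, the gap at B3LYP-D3(BJ)/def2-SVP stands for the gap at ωB97M-V/def2-TZVP, give or take 0.9 kcal/mol in eight cases of ten; a barrier by itself moves by 7.6 kcal/mol in the median, at least twice as far as a gap (0.5 kcal/mol); none of these numbers says how accurate either level is.

Worked on this pair: a move of 0.3 kcal/mol, within the allowance of 0.9 kcal/mol; and the order stands: the lower barrier is the difluoromethyl member's at B3LYP-D3(BJ)/def2-SVP and at ωB97M-V/def2-TZVP.

How often such an estimate holds was counted on some computed cases of the class; for further cases it may hold less often.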